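`C(COc1ccc(cc1)F)(c1cc(C)c([c:6]c1OC[CH:4]=[CH2:9])O)=O`

What does it cost C6 to bond to C9?

The step as drawn is `C(COc1ccc(cc1)F)(c1cc(C)c([c:6]c1OC[CH:4]=[CH2:9])O)=O>>c1cc(ccc1OCC(=O)c1cc(c([c:6]2c1OC[CH:4][CH2:9]2)O)C)F`.

What happens here is a closure of a six-membered ring by an aryl radical onto an allyl group.

Which bonds have to change? In the reactant, C6 is the radical centre of the central ring. C9 is the terminal methylene carbon of the allyl group, and C4 is its neighbour. The new bond is C9-C6, and C9-C4 drops to a single bond. The drawing shows no bond that breaks. In the product, the radical centre is C4. The new ring in the product has six members.

What stands around the reacting atoms? On one side of C6 lies the ring carbon that bears the oxygen of the allyl group; on the other lies the ring carbon that bears the hydroxyl group. C4 carries a methylene carbon joined to that oxygen. The ketone side chain, with its para-fluorophenoxy group, stands on the next ring carbon beyond the oxygen.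

How close do C6 and C9 come at the saddle point, and what becomes of the double bond there? The double bond of the allyl group has C9-C4 measuring 1.32 Å at the path's start. The forming bond shows C9-C6 measuring 2.30 Å in the transition structure, and the double bond shows C9-C4 at 1.35 Å at the saddle. The closed ring has C9-C6 of length 1.51 Å in the path's last minimum, alongside a C9-C4 distance of 1.48 Å at the end of the path.

How high is the climb to that transition state? For the energies, barriers count from the minimum at the start of the path, as gas-phase free energy (298 K, 1 atm, low modes treated after Grimme). Both geometries and energies were produced by a neural network potential named OrbMol v2. The ring closure has a barrier of 7.6 kcal/mol. The path began from a single initial conformer.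

And where does the step finish? The closure comes out with a -37.3 kcal/mol reaction energy, between the minima at either end. The potential approximates ωB97M-V in def2-TZVPD.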